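Notes on this step, for later. Start with the groups around the reacting atoms. The nitrile oxide `C=C[C:3]#[N+:2][O-:9]` has a vinyl group on C3, and C3 is triple-bonded to N2, which carries a formal plus charge and is bonded to O9, which carries a formal minus charge. The alkene `CO/[CH:1]=[CH:7]/C#N` has a methoxy group on C1 and a cyano group on C7; C1 and C7 share a double bond, and each of these two carbons also bears one hydrogen. The step as drawn: `C=C[C:3]#[N+:2][O-:9].CO/[CH:1]=[CH:7]/C#N>>C=C[C:3]1=[N:2][O:9][C@@H:7](C#N)[C@@H:1]1OC`.

Now go across the arrow atom by atom. C3 picks up a bond to C1, and O9 picks up a bond to C7. So C3-C1 forms and O9-C7 forms: two new bonds, and no bond breaks as drawn. C3-N2 drops to a double bond and C1-C7 drops to a single bond. N2-O9 is drawn single on both sides of the arrow. The formal charges on N2 and O9 are gone in `C=C[C:3]1=[N:2][O:9][C@@H:7](C#N)[C@@H:1]1OC`. That product has a five-membered ring, running C3, N2, O9, C7, C1 and back to C3, with the double bond between C3 and N2 inside the ring.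

Now the groups. The vinyl group stays on C3, outside the ring; the methoxy group stays on C1, next to C3; the cyano group stays on C7, next to O9. Of the two ways the ends can pair, this step joins oxygen to the cyano-bearing carbon and the nitrile oxide carbon to the methoxy-bearing carbon. At the saddle point the reacting atoms form a ring of five atoms.

No structure was relaxed in a solvent: each number there rests on single points at the gas-phase geometries and is set against the gas phase; energies are electronic, at B3LYP-D3(BJ)/def2-SVP, the barrier counted from the complex of the two partners; 0.5 kcal/mol or less counts as about the same.

The calculation gives this step a barrier of 21.0 kcal/mol in the gas phase.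

The conductor-like model raises the barrier by 0.6 kcal/mol in acetonitrile and raises it by 0.3 kcal/mol in toluene: the second counts as about the same as in the gas phase.

SMD raises the barrier by 0.5 kcal/mol in acetonitrile and raises it by 0.9 kcal/mol in toluene: the first counts as about the same as in the gas phase.

The two continuum models part most for toluene: SMD gives a barrier 0.6 kcal/mol higher than the conductor-like model.

Charges are IAO charges.

The labelled atoms are C1 and C7 of the alkene and C3, N2 and O9 of the nitrile oxide; at them C3-C1 and O9-C7 form, C1-C7 drops to a single bond, C3-N2 drops to a double bond, and N2-O9 stays drawn single.

At the transition state the labelled atoms bear 0.28 e less charge, signs aside, than at the reactant end of the path.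

Take 100 steps computed alike whose labelled atoms bear over 0.10 e less charge, signs aside, at the transition state: acetonitrile in the conductor-like model lowers the barrier in 31 of them, leaves it about the same in 35 and raises it in 34; this step is among the 34 with the higher barrier; in SMD acetonitrile leaves this step's barrier about the same.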